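Where on its path does the saddle point of this step lie, how does that position go with the reaction energy, and does this step stand with its class?

At the reactant end of the path, before any bond has started to change, there is one molecule, and every atom of both products still belongs to a single bicyclic frame. As drawn, the step is `CS[C:4]1=[CH:5][C@H:7]2[C:6](Cl)=[CH:9][C@@H:10]1[C:11](=O)[O:8]2>>O=[C:11]=[O:8].CS[c:4]1[cH:10][cH:9][c:6](Cl)[cH:7][cH:5]1`. As drawn, from left to right, this step is a retro-Diels-Alder loss of carbon dioxide from the bicyclic adduct of a 2-pyrone and an alkyne.

The frame has two bridgehead carbons, C7 and C10, each carrying one hydrogen. Three bridges of two atoms join them. One bridge is C5 and C4, joined by a double bond. A second is C6 and C9, also joined by a double bond. The third is O8 and C11, a cyclic ester link in which C11 carries a carbonyl oxygen and O8 is the ring oxygen bonded to C7. Six carbons, C4, C5, C7, C6, C9 and C10, make up the carbocycle that survives the step.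

Two bonds break: C10-C11 and C7-O8. Each joins a bridgehead to the ester bridge, the one a carbon-carbon bond and the other a carbon-oxygen bond. The drawing shows no new connection between atoms. The ester bridge leaves as carbon dioxide, `O=[C:11]=[O:8]`, made of C11, O8 and the carbonyl oxygen, and O8-C11 rises to a double bond. The carbocycle stays behind as `CS[c:4]1[cH:10][cH:9][c:6](Cl)[cH:7][cH:5]1`, a benzene ring. There C10-C9, C10-C4, C6-C7 and C7-C5, single as drawn in the reactant, and C9-C6 and C4-C5, double as drawn in the reactant, stand as ring bonds of the benzene ring.

The bridgeheads C10 and C7 carry hydrogen and no other substituent. The substituents sit one atom away from them. A methylthio group stands on C4, a neighbour of C10, the carbon that gives up C11. A chlorine stands on C6, a neighbour of C7, the carbon that gives up O8. C5 and C9 each carry one hydrogen; C5 is the other neighbour of C7, and C9 the other neighbour of C10. In the product the methylthio group and the chlorine stand opposite each other across the ring, at C4 and C6.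

Counted from the minimum at the reactant end of the path, the energies are electronic, at B3LYP-D3(BJ)/def2-SVP in the gas phase; how far a bond has come is measured by the share made of its change in Wiberg bond order from end to end of the path. 12.7 kcal/mol up to the saddle point, -54.3 kcal/mol from end to end of the path. The saddle point in numbers: C10-C11 1.69 Å (bond order 0.71) and C7-O8 1.93 Å (bond order 0.45). There the two breaking bonds have come 36% of their way on the mean; in its class, 372 steps computed alike, the median is 39% and eight of ten lie between 36% and 41%: this step lies at the lower edge of that span, within a point of its end. These steps split at their median reaction energy, -53.4 kcal/mol: the more downhill half has its saddle points at a median of 39%, the other half at 39%: within a point of each other: in this class the two halves do not part; this step is of the more downhill half. Its class beside two others computed alike, in the order of their median reaction energies; each gives that median and the median of how far the bonds have come at the saddle points: this step's class, 372 steps: -53.4 kcal/mol, 39%; a [4+2] cycloaddition of an alpha-oxoketene with a carbonyl compound to a 1,3-dioxin-4-one, 179 steps: -23.6 kcal/mol, 23%; a loss of dinitrogen from a 2,5-disubstituted tetrazole to a nitrile imine, 328 steps: +20.2 kcal/mol, 68%. Of every 100 steps of this step's class 0 have the bond in C10-C11's place further along at the saddle point, 83 the one in C7-O8's place, and in 17 the two are level or no call can be made; in this step C7-O8 is the further along. Eight of ten or more of the steps of this step's class keep within 3 points of its median; allow for as much on a next step of the class.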